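Which bonds have to be made and broken in `CC(C)[C:9](C)=[C:5]=O.COC[CH:7]=[O:2]>>COC[C@@H:7]1[C@@:9](C)(C(C)C)[C:5](=O)[O:2]1`? No bond breaks outright. C9-C7 forms and C5-O2 forms. C9-C5 drops to a single bond, and C7-O2 drops to a single bond. Two double bonds thus become two single bonds, and two new single bonds join the partners.

Which atoms carry these changes? The ketene `C[C:9](=[C:5]=O)C(C)C` supplies C9 and C5. C5 stands between C9 and the carbonyl oxygen and is double-bonded to both, while C9 bears a methyl group and an isopropyl group. The aldehyde `COC[CH:7]=[O:2]` supplies C7 and O2. C7 bears a hydrogen and the methylene end of the methoxymethyl group, and it is double-bonded to O2.

How do the four atoms pair up? The drawn product settles that: C9 is joined to C7, and C5 is joined to O2.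

What does each atom hold at the end? Each of the four gains one neighbour. C9 has four carbon neighbours: the methyl carbon, the isopropyl carbon, C5 and C7. C7 holds its hydrogen, its methylene end, O2 and C9. O2 links C7 and C5. C5 keeps its carbonyl oxygen, with that double bond drawn on both sides, and is singly bonded to C9 and O2.

What ring results? The product `COC[C@H]1OC(=O)[C@]1(C)C(C)C` holds a ring of four atoms, three carbons and one oxygen, with the carbonyl carbon as a ring member: it is a beta-lactone.

What else does the drawing fix? C9 and C7 are both stereocentres in the product as drawn, and neither is one in the reactants. The isopropyl group and the methoxymethyl group keep all their own bonds.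

No structure was relaxed in a solvent: each number there rests on single points at the gas-phase geometries and is set against the gas phase; energies are electronic, at B3LYP-D3(BJ)/def2-SVP, the barrier counted from the complex of the two partners; 0.5 kcal/mol or less counts as about the same.

For this step the calculation finds a barrier of 26.2 kcal/mol in the gas phase.

In acetonitrile the conductor-like model lowers the barrier by 0.3 kcal/mol and SMD lowers it by 0.2 kcal/mol: both count as about the same as in the gas phase.

In toluene the conductor-like model lowers the barrier by 0.1 kcal/mol and SMD raises it by 0.3 kcal/mol: both count as about the same as in the gas phase.

Between the two solvents in the conductor-like model the barrier differs by 0.2 kcal/mol, which counts as about the same.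

Charges are IAO charges.

The labelled atoms are C9 and C5 of the ketene and C7 and O2 of the aldehyde as drawn, where C9-C7 forms, C5-O2 forms, C9-C5 drops to a single bond and C7-O2 drops to a single bond.

Signs aside, the labelled atoms bear about as much charge at the transition state as at the reactant end of the path.

In every 100 steps computed alike whose labelled atoms bear about as much charge, signs aside, at the transition state, acetonitrile in the conductor-like model lowers the barrier in 51, raises it in 16 and leaves it about the same in 33: this step belongs to the 33 with about the same barrier; in SMD acetonitrile leaves this step's barrier about the same.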